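Two bonds have to be made in `[CH:5]#[N+:2][CH2-:4].CC[C:1]#[C:8]C>>CC[C:1]1=[C:8](C)[CH:5]=[N:2][CH2:4]1`: C5-C8 and C4-C1, and no bond has to be broken outright.

As drawn, from left to right, this step is a 1,3-dipolar cycloaddition of a nitrile ylide to an alkyne.

The ylide, `[CH:5]#[N+:2][CH2-:4]`, is a chain of three heavy atoms: C5, N2 and C4. C5 is a carbon with one hydrogen, joined to the central nitrogen N2 by a triple bond. N2 carries a formal positive charge. C4 is a methylene end with two hydrogens and a formal negative charge, joined to N2 by a single bond. Beyond these three hydrogens the ylide carries no group at all, and its two reacting ends are C5 and C4.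

The alkyne, `CC[C:1]#[C:8]C`, is a five-carbon chain with its triple bond between C1 and C8. Neither alkyne carbon has a hydrogen. C1 bears an ethyl group and C8 bears a methyl group, so the two alkyne carbons are different, and the drawing has to say which goes where. It pairs them this way: C5-C8 joins the hydrogen-bearing end of the ylide to the methyl-bearing carbon, and C4-C1 joins the methylene end to the ethyl-bearing carbon.

C8-C1, a triple bond in the alkyne, is a double bond in the product. The carbon-nitrogen bond at C5 is likewise drawn triple in the ylide and double in the product.

The product, `CC[C:1]1=[C:8](C)[CH:5]=[N:2][CH2:4]1`, is a neutral five-membered ring of four carbons and one nitrogen. The formal charges of the ylide are gone from it, and C4 is now a ring methylene between N2 and C1.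

Counted from the separated molecules; in this class two molecules meet at the saddle point; all at B3LYP-D3(BJ)/def2-SVP in the gas phase, the geometries and harmonic frequencies too. Zero-point energy is what a molecule's vibrations keep at absolute zero; a barrier takes in its change from starting point to saddle point. 10.0 kcal/mol in electronic energy, 11.3 kcal/mol with zero-point energy: a correction of +1.3 kcal/mol. 31 reactions of the class are counted: their median correction is +0.7 kcal/mol, and four of five run from +0.4 kcal/mol to +1.1 kcal/mol. For a further reaction of the class: its electronic barrier plus 0.7 kcal/mol, margin 0.4 kcal/mol: enough in at least four of five counted reactions. Here: 10.0 kcal/mol plus 0.7 kcal/mol makes 10.7 kcal/mol, against 11.3 kcal/mol computed: 0.6 kcal/mol apart, outside the margin.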